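The phenyl member: `CO[C:2]([O:9][CH2:6][C:4](c1ccccc1)=[CH2:8])=[S:7]>>CO[C:2](=[O:9])[S:7][CH2:8][C:4](c1ccccc1)=[CH2:6]`

The 4-(trifluoromethyl)phenyl member: `CO[C:2]([O:9][CH2:6][C:4](c1ccc(C(F)(F)F)cc1)=[CH2:8])=[S:7]>>CO[C:2](=[O:9])[S:7][CH2:8][C:4](c1ccc(C(F)(F)F)cc1)=[CH2:6]`

Taken from left to right as drawn, the one reaction is a [3,3] rearrangement of an O-allylic thiono compound to the S-allylic thiolo compound, drawn as one step and so is the other.

One change separates the two structures: the ring position across from the ring carbon bonded to C4 holds a hydrogen in the phenyl member and a trifluoromethyl group in the 4-(trifluoromethyl)phenyl member. On the left-hand side of each reaction, C2 carries a methoxy group, is double-bonded to S7 and single-bonded to O9; O9 is bonded to the methylene carbon C6, C6 is bonded to C4, and C4 is double-bonded to the terminal methylene carbon C8. On the right-hand side of each, S7 links C2 to the methylene carbon C8, and C6 is the terminal methylene carbon. New on the right-hand side is S7-C8; gone from it is O9-C6. C2-O9 rises to a double bond, and so does C6-C4. S7-C2 drops to a single bond, and so does C4-C8. The aryl ring stands on C4 on both sides, so the ring is attached directly to an atom whose bonds change. The trifluoromethyl group sits further off, at the far side of that ring on both sides of the reaction, and none of its atoms has a bond that changes.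

Both reaction energies are defined alike: the difference between the reactant and the product, each at its lowest located minimum, with the left-hand side subtracted; neither the kind of energy nor the level changes: each number is an electronic reaction energy at B3LYP-D3(BJ)/def2-SVP; the same structures, those optimised in the gas phase, are used in both media; two reaction energies within 1.0 kcal/mol of each other are too close to call; otherwise the more negative one is named as the lower.

In the gas phase, -15.3 kcal/mol is computed as the reaction energy of the phenyl member, -16.8 kcal/mol as that of the 4-(trifluoromethyl)phenyl member, so that the 4-(trifluoromethyl)phenyl member lies 1.5 kcal/mol lower.

The phenyl member has a reaction energy of -15.3 kcal/mol in a conductor-like polarizable continuum model of toluene, the 4-(trifluoromethyl)phenyl member one of -15.9 kcal/mol: too close to call, the difference being 0.6 kcal/mol.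

The difference, the 4-(trifluoromethyl)phenyl member's reaction energy less the phenyl member's, is itself a reaction energy: that of a formal exchange, the 4-(trifluoromethyl)phenyl member's reaction run forwards and the phenyl member's run backwards.

From the gas phase to the conductor-like model of toluene, 0.0 kcal/mol is the shift of the phenyl member's reaction energy and +0.9 kcal/mol that of the 4-(trifluoromethyl)phenyl member's; the difference reads -1.5 kcal/mol in the gas phase and -0.6 kcal/mol in the conductor-like model of toluene and so changes by 0.9 kcal/mol.

In this class, where 143 pairs of 121 reactions are counted, a reaction energy shifts by 0.2 kcal/mol in the median, a difference by 0.2 kcal/mol (sizes only); eight in ten differences change by 0.3 kcal/mol at most; a lower member is named in the gas phase in 64 pairs; in the conductor-like model of toluene that member stays lower in 57, gives way in none, and the call is too close in 7; this pair is part of that count.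

On a further pair from this class, carry the difference in the gas phase over unchanged; eight times out of ten the difference in the conductor-like model of toluene lies within 0.3 kcal/mol of that; the lower member stays the lower in 57 of 64 pairs that can be ranked; single reaction energies are shifted no more than differences in this class: 0.2 kcal/mol against 0.2 kcal/mol in the median; the 0.3 kcal/mol reflects how the differences scatter, not how accurate the continuum model is.

This pair's own difference changes by 0.9 kcal/mol between the two settings, outside the rule's 0.3 kcal/mol; the 4-(trifluoromethyl)phenyl member lies lower in the gas phase, while in the conductor-like model of toluene no lower member can be named.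

How often such an estimate holds was counted on some computed cases of the class; for further cases it may hold less often.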